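`COB(OC)[C@@H]1C[C@@H:5]2[CH:3]=[CH:8][C@H:9]1[N:1]=[N:4]2`

Which groups sit on or next to the reacting atoms? The bridgehead C9 carries N1 and stands beside a ring carbon that bears a boron atom with two methoxy groups. The bridgehead C5 carries N4 and stands beside a methylene carbon. C5, C3, C8 and C9 each bear one hydrogen, and the boron atom is attached to none of them.

The step as drawn is `COB(OC)[C@@H]1C[C@@H:5]2[CH:3]=[CH:8][C@H:9]1[N:1]=[N:4]2>>COB(OC)[C@@H]1C[CH:5]=[CH:3][CH:8]=[CH:9]1.[N:4]#[N:1]`.

The step drawn here, read from left to right, is a retro-Diels-Alder loss of dinitrogen from the bridged adduct of an azine and an alkene or allene.

What stands on each side? The left side holds one molecule, `COB(OC)[C@@H]1C[C@@H:5]2[CH:3]=[CH:8][C@H:9]1[N:1]=[N:4]2`, a bicycle with three two-atom bridges between C5 and C9: C3 and C8, N1 and N4, and the methylene carbon with the boron-bearing carbon. The right side holds two molecules: the six-membered ring `COB(OC)[C@H]1C=CC=CC1`, a cyclohexadiene, and dinitrogen, `N#N`.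

Which bonds are gone? Two bonds break, C5-N4 and N1-C9, one at each bridgehead. C5 and C9 are stereocentres on the left and members of the diene on the right.

Which bonds are new? No bond joins two atoms that were unbonded on the left. N4-N1 rises to a triple bond. C5-C3 rises to a double bond, C9-C8 rises to a double bond, and C8-C3 drops to a single bond.

Each reaction energy is the difference between the separate, relaxed molecules of the two sides: what the product side has, less what the reactant side has; energies, geometries and harmonic frequencies alike come from B3LYP-D3(BJ)/def2-SVP, gas phase; in this class one molecule becomes two. In electronic energy the reaction energy is -33.4 kcal/mol, with zero-point energy -37.5 kcal/mol: this step's correction comes to -4.1 kcal/mol.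

Zero-point energy is what vibrations hold even at absolute zero; two molecules made from one have fewer vibrations together than the one had. Taking every class together, over 8,144 computed steps in which one molecule becomes two, none larger than 24 non-hydrogen atoms, -3.8 kcal/mol is the median correction, and from -5.0 kcal/mol to -2.4 kcal/mol lie four in five; a step of an unknown class can go by this: take 3.8 kcal/mol off its electronic reaction energy, give or take 1.4 kcal/mol.

Among 538 counted steps of this class the median correction is -4.1 kcal/mol; -4.4 kcal/mol to -3.8 kcal/mol holds four in five; the step told here stands inside that range. The reaction energy with zero-point energy of a further step of this class is estimated by its electronic reaction energy less 4.1 kcal/mol, the margin being 0.3 kcal/mol, that range's farthest reach from its median; the margins told here describe the correction's spread, not the reaction energy's accuracy.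

On this step the coarser rule gives -37.2 kcal/mol against -37.5 kcal/mol computed: 0.3 kcal/mol apart, inside the coarser rule's margin of 1.4 kcal/mol. The class's rule on this step: -33.4 kcal/mol less 4.1 kcal/mol gives -37.5 kcal/mol, which is the computed value to the tenth; the nearer estimate is the class's.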